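Bonds to make and break, by label, from `c1ccc([C:4](=[O:1])[N-:3][N+:2]#[C:9]c2ccco2)cc1>>c1ccc(-[c:4]2[o:1][c:9](-c3ccco3)[n:2][n:3]2)cc1`: C9-O1 forms, and the other changes are changes of order on N3-C4, C9-N2 and C4-O1. The step drawn here, read from left to right, is a ring closure of an N-acyl nitrile imine to a 1,3,4-oxadiazole.

The left side is one open-chain molecule, neutral overall, that carries two formal charges. Reading along the chain from the phenyl end: a phenyl ring sits on C4. C4 has a double bond to O1 and a single bond to N3, and that end of the chain is a benzoyl group on nitrogen. N3 has the formal negative charge and two neighbours, C4 and N2. N2 has the formal positive charge and two neighbours as well, N3 and C9, with a triple bond to C9. C9 has N2 on one side and a furan ring on the other, joined through the ring carbon next to the furan oxygen. The chain of reacting atoms runs O1, C4, N3, N2, C9, and its two ends are O1 and C9. One molecule goes in, one comes out, no hydrogen moves, and the phenyl and furan rings are drawn unchanged on both sides.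

On the right, C9-O1 joins those two ends and closes a five-membered ring of O1, C4, N3, N2 and C9. In a drawing with localised bonds, C4-O1 drops to a single bond, N3-C4 rises to a double bond, and C9-N2 is a double bond. Both formal charges are gone. C4 now bears the phenyl ring, O1 and N3; C9 bears the furan ring, O1 and N2; the two nitrogens stay joined and carry no substituent.

Barriers from the reactant at its lowest located minimum, in electronic energy, in the gas phase, on geometries optimised at B3LYP-D3(BJ)/def2-SVP. At B3LYP-D3(BJ)/def2-SVP this step's barrier is 5.9 kcal/mol, at B3LYP-D3(BJ)/def2-TZVP 4.9 kcal/mol: a move by -1.0 kcal/mol. The class's own record, 97 steps computed alike: a median move of -0.2 kcal/mol, eight of ten from -0.9 kcal/mol to -0.1 kcal/mol: this step lies under the lower end of that span. Between B3LYP-D3(BJ)/def2-SVP and B3LYP-D3(BJ)/def2-TZVP the class's median move is small, -0.2 kcal/mol: on a next step of this class computed alike it is the allowance that counts: 0.7 kcal/mol around the barrier at B3LYP-D3(BJ)/def2-SVP with the median added, as in eight of ten or more of these steps. For this step the sum is 5.7 kcal/mol and the barrier at B3LYP-D3(BJ)/def2-TZVP 4.9 kcal/mol: 0.8 kcal/mol apart, outside the allowance; taken as it is, the barrier at B3LYP-D3(BJ)/def2-SVP misses that at B3LYP-D3(BJ)/def2-TZVP by 1.0 kcal/mol; this step is one of the 97 steps counted.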